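Both reactions start from the same molecule, `[N-]=[N+]=Nc1cccc(Cl)c1`, and both join it to a carbon chain that ends in a triple bond. The reaction is drawn here for the difluoromethyl member: `Clc1cccc([N:6]=[N+:1]=[N-:8])c1.FC(F)C[C:9]#[CH:5]>>FC(F)C[c:9]1[n:6](-c2cccc(Cl)c2)[n:1][n:8][cH:5]1`. The labels stay the same in the other member. Two bonds form, N6-C9 and N8-C5. C9 and C5 are the two carbons of the triple bond, and N6 carries the chlorinated benzene ring. The product holds a five-membered ring.

What is changed? One group, and only one. C5 carries a hydrogen in both partners, and C9 carries a methylene carbon. That methylene carbon bears the varied group, as `FC(F)C[C:9]#[CH:5]` and `FC(F)(F)OC[C:9]#[CH:5]` show. The group therefore stands on a neighbour of C9, an atom that gains a bond; it stands on neither of the reacting atoms.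

Does a change at this position reach the barrier, and how far? For the energies, the setting, unless another is named: electronic energy, ωB97M-V/def2-TZVP//B3LYP-D3(BJ)/def2-SVP, the gas phase, with a barrier measured from the separated molecules. Going from the trifluoromethoxy member to the difluoromethyl member raises the barrier in electronic energy above the separated molecules at ωB97M-V/def2-TZVP//B3LYP-D3(BJ)/def2-SVP in the gas phase by 1.6 kcal/mol, from 18.1 kcal/mol to 19.7 kcal/mol.

What do the two transition states look like? The varied group hangs on the C9 side of the chain. The bond to ask about now is N6-C9, and then N8-C5. In the calculation, N6-C9 at the transition state of the difluoromethyl member, 2.25 Å, is longer than N8-C5, 2.09 Å. Turning to the trifluoromethoxy member, N6-C9 at the transition state of the trifluoromethoxy member, 2.27 Å, is longer than N8-C5, 2.06 Å.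

How do the two members compare at the nitrogen ends of these bonds? Here the bond orders are of Wiberg's kind, in the IAO basis and the charges are IAO charges, at B3LYP-D3(BJ)/def2-SVP. The two members are about the same in the N6-C9 distance, the N8-C5 distance, the charge on N6 and the charge on N8, all at the transition state. As for the place of the saddle point on the path, the transition state is early in both members.

What happens on the two carbons of the triple bond? At the carbon beside the methylene, the charge on C9 at the transition state of the trifluoromethoxy member, -0.04 e, is more negative than that at the transition state of the difluoromethyl member, 0.00 e. The optimised structures show C5 with a charge of -0.21 e at the transition state of the difluoromethyl member and C5 with a charge of -0.19 e at the transition state of the trifluoromethoxy member.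

Where does each reaction end once the ring has closed? The reaction energy in electronic energy between the separate, relaxed molecules of the two sides at ωB97M-V/def2-TZVP//B3LYP-D3(BJ)/def2-SVP in the gas phase for the trifluoromethoxy member, -73.4 kcal/mol, is lower than that for the difluoromethyl member, -70.7 kcal/mol.

And what of the barriers from the method that produced the geometries? The barrier in electronic energy above the separated molecules at B3LYP-D3(BJ)/def2-SVP in the gas phase for the trifluoromethoxy member, 11.5 kcal/mol, is lower than that for the difluoromethyl member, 13.7 kcal/mol.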